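`CC[C@:6]1(c2ccco2)[CH2:3][C:9](=O)[O:2]1>>CC[C:6](c1ccco1)=[O:2].O=[C:9]=[CH2:3]` is the 2-furyl member, `CC[C@@:6]1(c2cc(F)cc(F)c2)[CH2:3][C:9](=O)[O:2]1>>CC[C:6](c1cc(F)cc(F)c1)=[O:2].O=[C:9]=[CH2:3]` the 3,5-difluorophenyl member. One class holds both reactions shown: taken from left to right as drawn, either one is a [2+2] cycloreversion of a beta-lactone to a ketene and a carbonyl compound.

The group on C6 is the single change between the two structures: a 2-furyl group in the 2-furyl member and a 3,5-difluorophenyl group in the 3,5-difluorophenyl member. On the left-hand side of each reaction stands one molecule, a beta-lactone whose four-membered ring runs through C6, C3, C9 and O2. C9 is the ring's carbonyl carbon, C3 is a methylene carbon, and C6 bears an ethyl group beside the varied group. On the right-hand side stand two molecules: a ketone, whose carbonyl group is made up of C6 and O2, and ketene, made up of C3, C9 and the carbonyl oxygen of C9. In both reactions C3-C6 breaks and O2-C9 breaks, and the ring is gone. C3-C9 rises to a double bond, and C6-O2 rises to a double bond. On the left-hand side the varied group sits directly on C6, an atom whose bonds change. On the right-hand side it sits on C6 as well, now the carbonyl carbon of the ketone, and ketene does not carry it. In the 2-furyl member the attachment runs through the ring carbon next to the ring oxygen. In the 3,5-difluorophenyl member each of the two fluorine atoms stands meta to the attachment carbon.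

The same structures, those optimised in the gas phase, are used in both media; the reaction energies compared are electronic ones, from the single level B3LYP-D3(BJ)/def2-SVP; a difference of 1.0 kcal/mol or less is too close to call; above that, the lower reaction energy is the more negative or less positive one; both reaction energies are defined alike: the difference between the separate, relaxed molecules of the two sides, with the left-hand side subtracted. The 2-furyl member has a reaction energy of 24.0 kcal/mol in the gas phase, the 3,5-difluorophenyl member one of 26.3 kcal/mol; the difference comes to 2.3 kcal/mol, and the lower value belongs to the 2-furyl member. For the reaction energy in a conductor-like polarizable continuum model of acetonitrile the calculation returns 23.5 kcal/mol for the 2-furyl member and 26.5 kcal/mol for the 3,5-difluorophenyl member; the difference comes to 3.0 kcal/mol, and the lower value belongs to the 2-furyl member. On paper, the 3,5-difluorophenyl member's reaction forwards and the 2-furyl member's backwards add up to an exchange, whose energy is the 3,5-difluorophenyl member's reaction energy less the 2-furyl member's. As the medium changes, the 2-furyl member's reaction energy shifts by -0.5 kcal/mol, the 3,5-difluorophenyl member's by +0.2 kcal/mol: the difference goes from +2.3 kcal/mol to +3.0 kcal/mol, a change of 0.7 kcal/mol. The count for this class covers 170 pairs built from 138 reactions: a reaction energy shifts by 0.4 kcal/mol in the median, a difference by 0.5 kcal/mol (sizes only); eight in ten differences change by 1.0 kcal/mol at most; 136 pairs can be ranked in the gas phase, and in the conductor-like model of acetonitrile the ranking is unchanged in 129, reversed in none and lost, as too close, in 7; this pair is one of the pairs counted for the class. If a further pair from the class is to be judged, no correction is applied: the difference in the gas phase is taken over in the conductor-like model of acetonitrile, and eight times out of ten that misses by 1.0 kcal/mol or less; the lower member stays the lower in 129 of 136 pairs that can be ranked; for a single reaction energy the median shift, 0.4 kcal/mol, is not above the 0.5 kcal/mol by which a difference changes; whether the continuum model is right in itself, these counts do not say. For this pair the rule is off by 0.7 kcal/mol, a miss within the 1.0 kcal/mol that covers eight pairs in ten; the ranking is the same both times: the 2-furyl member lies lower in the gas phase and in the conductor-like model of acetonitrile.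

How often such an estimate holds was counted on some computed cases of the class; for further cases it may hold less often.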